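`C=C/[CH:2]=[N+:3](/C)[O-:1].CO/[CH:4]=[CH:9]/C>>C=C[C@@H:2]1[N:3](C)[O:1][C@@H:9](C)[C@@H:4]1OC`

`C=C/[CH:2]=[N+:3](/C)[O-:1].C/[CH:9]=[CH:4]/C(F)(F)F>>C=C[C@H:2]1[N:3](C)[O:1][C@H:9](C)[C@H:4]1C(F)(F)F`

Read from left to right, both reactions drawn here are of one class: each is a 1,3-dipolar cycloaddition of a nitrone to an alkene.

Single change between the two structures: the group on C4, a methoxy group in the methoxy member and a trifluoromethyl group in the trifluoromethyl member. Everything else is drawn alike. The dipole in both is the same nitrone: C2 double-bonded to N3, N3 positively charged and carrying a methyl group and the negatively charged O1, C2 carrying a vinyl group. The partner in both is an open-chain alkene with C4 double-bonded to C9; C9 has a methyl group, C4 has the varied group. Two bonds form, in both members: C2-C4 and O1-C9. No bond breaks as drawn. C2-N3 drops to a single bond, and so does C4-C9, and the formal charges on N3 and O1 are gone in the product. The varied group sits directly on a reacting atom: C4, one end of the new bond C2-C4. Products: isoxazolidines, five-membered rings running O1, N3, C2, C4, C9. In each, N3 keeps its methyl group, C2 its vinyl group, C9 its methyl group, and C4 the group of its member.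

For either member a barrier is the height above the separated molecules; gaps of 1.0 kcal/mol or less are left uncalled; the energies at both levels rest on the geometries optimised at B3LYP-D3(BJ)/def2-SVP; electronic energy and the gas phase apply to every barrier here. Each member's transition state is the endo one; the exo paths are not compared here. Endo and exo go by the alkene's methyl group here, and not by its trifluoromethyl or ether group.

At B3LYP/def2-SVP the barrier is 29.7 kcal/mol for the methoxy member and 20.8 kcal/mol for the trifluoromethyl member; the trifluoromethyl member's is the lower by 8.9 kcal/mol.

The barriers at B3LYP-D3(BJ)/def2-SVP are 19.5 kcal/mol for the methoxy member and 10.8 kcal/mol for the trifluoromethyl member: the trifluoromethyl member has the lower barrier, by 8.7 kcal/mol.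

From B3LYP/def2-SVP to B3LYP-D3(BJ)/def2-SVP the methoxy member's barrier moves by -10.2 kcal/mol and the trifluoromethyl member's by -10.0 kcal/mol; the gap, the trifluoromethyl member's barrier less the methoxy member's, goes from -8.9 kcal/mol to -8.7 kcal/mol: a move of 0.2 kcal/mol.

Taking the counted pairs of the class together, 348 pairs of 443 reactions, a gap moves by 0.5 kcal/mol in the median where a barrier moves by 8.8 kcal/mol (sizes alone), and by 0.9 kcal/mol or less in eight pairs of ten; of the 245 pairs whose gap is called at B3LYP/def2-SVP, the order at B3LYP-D3(BJ)/def2-SVP is the same in 228, the reverse in none and too close to call in 17; the class's count takes in this pair too.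

As for a further pair of this class, the gap at B3LYP/def2-SVP carries over to B3LYP-D3(BJ)/def2-SVP as it is, within 0.9 kcal/mol in eight cases of ten; a single barrier is another matter: its median move, 8.8 kcal/mol, is at least twice the gap's, 0.5 kcal/mol; these numbers are on the change of level alone, not on how true either level is.

Here the gap moves by 0.2 kcal/mol, which is within the allowance of 0.9 kcal/mol; and the order stands: the lower barrier is the trifluoromethyl member's at B3LYP/def2-SVP and at B3LYP-D3(BJ)/def2-SVP.

How often such an estimate holds was counted on some computed cases of the class; for further cases it may hold less often.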